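`FC(F)(F)[C@@H:4]([CH2:7][CH:9]=[CH2:5])[CH:8]=[CH2:1]`

A: Begin with the ring of atoms in which the bonds change: C1, C8, C4, C7, C9 and C5. In the reactant `FC(F)(F)[C@@H:4]([CH2:7][CH:9]=[CH2:5])[CH:8]=[CH2:1]` the chain is open between C5 and C1, and C4 carries the trifluoromethyl group.
B: Then read off the changes for me.
A: C5-C1 forms and C7-C4 breaks. C9-C7 rises to a double bond and so does C4-C8. C5-C9 drops to a single bond, and C8-C1 drops to a single bond as well. That gives `FC(F)(F)/[CH:4]=[CH:8]\[CH2:1][CH2:5][CH:9]=[CH2:7]`, with the trifluoromethyl group now on an alkene carbon.
B: And the shape at the saddle point?
A: There the six reacting atoms form a ring, and it is a boat. The saddle point and the minima on both sides were optimised at B3LYP-D3(BJ)/def2-SVP; each other level is a single point on those geometries.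
B: Then my questions are these. How high is the barrier at the geometry's own level? What do the other two functionals give? Which way does each move the number, and by how much?
A: The convention comes before any number: energies are given in electronic energy at B3LYP-D3(BJ)/def2-SVP in the gas phase, unless something else is named, and a barrier is counted from the reactant at its lowest located minimum.
B: Good. The climb, then.
A: For this boat saddle point the calculation gives a barrier of 40.2 kcal/mol in electronic energy above the reactant at its lowest located minimum at B3LYP-D3(BJ)/def2-SVP in the gas phase.
B: Next functional.
A: There the calculation gives a barrier of 46.3 kcal/mol in electronic energy above the reactant at its lowest located minimum at M06-2X/def2-TZVP//B3LYP-D3(BJ)/def2-SVP in the gas phase.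
B: And the third?
A: For that one the result is a barrier of 48.6 kcal/mol in electronic energy above the reactant at its lowest located minimum at ωB97M-V/def2-SVP//B3LYP-D3(BJ)/def2-SVP in the gas phase.
B: Where does the product stand against the reactant?
A: At the geometry's own level the calculation gives a reaction energy of 1.6 kcal/mol in electronic energy between the separate, relaxed molecules of the two sides at B3LYP-D3(BJ)/def2-SVP in the gas phase. In the same order of functionals come a reaction energy of 2.8 kcal/mol in electronic energy between the separate, relaxed molecules of the two sides at M06-2X/def2-TZVP//B3LYP-D3(BJ)/def2-SVP in the gas phase and a reaction energy of 2.3 kcal/mol in electronic energy between the separate, relaxed molecules of the two sides at ωB97M-V/def2-SVP//B3LYP-D3(BJ)/def2-SVP in the gas phase.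
B: Now the shifts of the barrier, same order.
A: By the calculation, going from B3LYP-D3(BJ)/def2-SVP to M06-2X/def2-TZVP//B3LYP-D3(BJ)/def2-SVP, in electronic energy in the gas phase, raises the barrier, counted from the reactant at its lowest located minimum, by 6.0 kcal/mol.
B: And the other?
A: Likewise, going from B3LYP-D3(BJ)/def2-SVP to ωB97M-V/def2-SVP//B3LYP-D3(BJ)/def2-SVP, in electronic energy in the gas phase, raises the barrier, counted from the reactant at its lowest located minimum, by 8.4 kcal/mol.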